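The forecaster could see the drawn structures, the bonds that change and the method to be used; it could see no energy, no distance and no bond order. The starting material `N=C1C[CH:7]([CH:1]=[O:5])[CH2:6]1` is a four-membered carbon ring that carries an exocyclic imine on one corner and a formyl group on the opposite corner, C7. The products are carbon monoxide `[C-]#[O+]`, the cyclobutene `[H]/N=C1/C=CC1` and dihydrogen `[H][H]`. With the labels in place the step reads `N=C1C[CH:7]([CH:1]=[O:5])[CH2:6]1>>[O+:5]#[C-:1].[H]/N=C1\C[CH:7]=[CH:6]1.[H][H]`. The formyl hydrogen H1 sits on C1, and H6 sits on the ring carbon C6 next to C7. For the products to appear, C1-H1 breaks, C6-H6 breaks, C7-C1 breaks, and H1-H6 forms. The ring bond C7-C6 rises to a double bond. The reacting atoms C1, H1, H6, C6 and C7 close a ring of five atoms at the saddle point.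

The forecaster reasoned that this would be a thermal reshuffling of electrons around that ring, with no catalyst to help. It thought that two strong bonds to hydrogen and a carbon-carbon bond should be stretched a good way before the new dihydrogen bond and the tightened carbon-oxygen bond could pay anything back. It also expected the five-atom arrangement to give poor overlap for the moving hydrogens. Some relief was expected from the new ring alkene standing next to the imine, and the forecaster judged that the formyl carbon would need hardly any rearrangement to leave as carbon monoxide. The imine nitrogen was thought to be too remote to matter. The forecaster concluded that the barrier should be very costly. For the geometry, it expected the hydrogens to be substantially transferred, with C1-H1 clearly stretched. It expected C7-C1 to be lengthened but still attached, because the forecaster thought that the carbon-carbon cleavage would trail the hydrogen motion. The forecaster pictured the bond breaking as roughly midway in every coordinate and guessed a transition state in the middle of the path.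

Now to the optimised structures, starting with the formyl hydrogen. The aldehyde begins with a C1-H1 distance of 1.13 Å at the reactant end of the path, and the saddle point has a C1-H1 distance of 1.72 Å at the transition state. On this bond, the forecast of 1.52 Å for C1-H1 was 0.20 Å too short. The other hydrogen, H6, starts from a C6-H6 distance of 1.10 Å at the reactant end of the path and is found at a C6-H6 distance of 1.76 Å at the transition state. Between the two hydrogens the calculation finds an H1-H6 distance of 0.87 Å, to be set beside an H1-H6 distance of 0.77 Å at the product end of the path. The link between ring and formyl carbon starts with a C7-C1 distance of 1.50 Å at the reactant end of the path, and the saddle point shows a C7-C1 distance of 1.90 Å at the transition state. The forecast of 2.05 Å for C7-C1 was 0.15 Å too long, which counts as a hit.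

How high is the climb? A word on conventions: unless something else is named, an energy here is an electronic energy at ωB97M-V/def2-TZVP on geometries from B3LYP-D3(BJ)/def2-SVP in the gas phase, and a barrier is counted from the minimum at the reactant end of the path. The fragmentation has a barrier of 78.4 kcal/mol in electronic energy above the minimum at the reactant end of the path at ωB97M-V/def2-TZVP//B3LYP-D3(BJ)/def2-SVP in the gas phase. As to that height, the blind forecast of 75.0 kcal/mol for the barrier in electronic energy above the minimum at the reactant end of the path at ωB97M-V/def2-TZVP//B3LYP-D3(BJ)/def2-SVP in the gas phase was 3.4 kcal/mol too low. The products lie at a 38.5 kcal/mol reaction energy in electronic energy between the minima at the two ends of the path at ωB97M-V/def2-TZVP//B3LYP-D3(BJ)/def2-SVP in the gas phase.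

How far has each bond come at the top? For what comes next, charges are IAO charges and bond orders are Wiberg bond orders in the IAO basis, at B3LYP-D3(BJ)/def2-SVP. On the hydrogen side, C1-H1 stands at 74% of its change in bond order at the transition state, and C6-H6 stands at 77% of its change in bond order. For the new bond, H1-H6 stands at 69% of its change in bond order. For the carbon-carbon link, C7-C1 stands at 48% of its change in bond order. Over the set, on average the four forming and breaking bonds stand at 67% of their change in bond order. Regarding where the saddle point sits on the path, the blind forecast that the transition state would be central does not hold: this is a late transition state.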